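How can one saddle point have several barriers, and what exactly is being quoted when someone names the barrier of a step?

Let us work through a single case, starting from the drawing: `FC(F)(F)[C@H:1]1[CH2:9][C@H:5]2[CH:2]=[CH:11][C@@H:7]1[CH:8]=[CH:4]2>>FC(F)(F)[CH:1]=[CH2:9].[cH:5]1[cH:2][cH:11][cH:7][cH:8][cH:4]1`. The trifluoromethyl group sits on C1, and C1 is bonded to the bridgehead C7. Its neighbour C9 is a methylene carbon bonded to the other bridgehead, C5. Apart from these links, C5 and C7 are joined by two bridges of two carbons each, one through C2 and C11, the other through C4 and C8, and each of these bridges holds a double bond as drawn.

As drawn, from left to right, this step is a retro-Diels-Alder loss of an alkene from a bicyclooctadiene to an arene.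

Reading the two sides against each other, two bonds break, C5-C9 and C7-C1, and C1-C9 rises to a double bond. The six carbons of the two bridges and the two bridgeheads' shared ring end up as the arene.

Now the questions. How high is the saddle point above this reactant? Does that number move when we change the kind of energy? Does it move with the level of theory, or with the medium?

We need a convention before any number: energies are given in electronic energy at ωB97M-V/def2-TZVP//B3LYP-D3(BJ)/def2-SVP in the gas phase, unless something else is named, and a barrier is counted from the reactant at its lowest located minimum. On that footing the calculation arrives at a barrier of 35.1 kcal/mol in electronic energy above the reactant at its lowest located minimum at ωB97M-V/def2-TZVP//B3LYP-D3(BJ)/def2-SVP in the gas phase.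

Take the kind of energy first, one term at a time. Zero-point energy is the vibrational energy that a molecule keeps even in its lowest vibrational state. Placing that term on the bare electronic energy, one reaches a barrier of 32.5 kcal/mol in electronic energy with zero-point energy above the reactant at its lowest located minimum at ωB97M-V/def2-TZVP//B3LYP-D3(BJ)/def2-SVP in the gas phase. Next in line stands a barrier of 32.8 kcal/mol in enthalpy above the reactant at its lowest located minimum at ωB97M-V/def2-TZVP//B3LYP-D3(BJ)/def2-SVP in the gas phase. One move on, the step shows a barrier of 32.1 kcal/mol in free energy (harmonic, 1 atm) above the reactant at its lowest located minimum at ωB97M-V/def2-TZVP//B3LYP-D3(BJ)/def2-SVP in the gas phase. A second treatment of the low modes brings a barrier of 32.2 kcal/mol in free energy (low modes after Grimme, 1 atm) above the reactant at its lowest located minimum at ωB97M-V/def2-TZVP//B3LYP-D3(BJ)/def2-SVP in the gas phase. The standard state is the last thing to vary here. One variant has a barrier of 32.1 kcal/mol in free energy (harmonic, 1 M) above the reactant at its lowest located minimum at ωB97M-V/def2-TZVP//B3LYP-D3(BJ)/def2-SVP in the gas phase. The other has a barrier of 32.2 kcal/mol in free energy (low modes after Grimme, 1 M) above the reactant at its lowest located minimum at ωB97M-V/def2-TZVP//B3LYP-D3(BJ)/def2-SVP in the gas phase.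

Now hold the structures still and change the method. Keeping the structures of the saddle point and of the minima on both sides as B3LYP-D3(BJ)/def2-SVP gave them, the barrier in electronic energy above the reactant at its lowest located minimum in the gas phase is 28.4 kcal/mol at B3LYP-D3(BJ)/def2-SVP, 32.3 kcal/mol at M06-2X/6-311+G(d,p), 37.1 kcal/mol at ωB97X-D/def2-SVP, 35.0 kcal/mol at ωB97X-D/def2-TZVP and 35.1 kcal/mol at ωB97M-V/def2-TZVP. Each of these stands at its own distance from the level that made the geometry. For the first, going from B3LYP-D3(BJ)/def2-SVP to M06-2X/6-311+G(d,p)//B3LYP-D3(BJ)/def2-SVP, in electronic energy in the gas phase, raises the barrier, counted from the reactant at its lowest located minimum, by 4.0 kcal/mol. Next, going from B3LYP-D3(BJ)/def2-SVP to ωB97X-D/def2-SVP//B3LYP-D3(BJ)/def2-SVP, in electronic energy in the gas phase, raises the barrier, counted from the reactant at its lowest located minimum, by 8.7 kcal/mol. In the same way, going from B3LYP-D3(BJ)/def2-SVP to ωB97X-D/def2-TZVP//B3LYP-D3(BJ)/def2-SVP, in electronic energy in the gas phase, raises the barrier, counted from the reactant at its lowest located minimum, by 6.7 kcal/mol.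

What about a continuum around the molecule? Going from the gas phase to a conductor-like polarizable continuum model of acetonitrile at B3LYP-D3(BJ)/def2-SVP, in electronic energy, moves the barrier, counted from the reactant at its lowest located minimum, by 0.4 kcal/mol, which counts as about the same. With the second model of that solvent, going from the gas phase to the SMD (solvation model based on density) continuum model of acetonitrile at B3LYP-D3(BJ)/def2-SVP, in electronic energy, moves the barrier, counted from the reactant at its lowest located minimum, by 0.0 kcal/mol, which counts as about the same. Turning to the other solvent, going from the gas phase to a conductor-like polarizable continuum model of toluene at B3LYP-D3(BJ)/def2-SVP, in electronic energy, moves the barrier, counted from the reactant at its lowest located minimum, by 0.2 kcal/mol, which counts as about the same. Its second model completes the set: going from the gas phase to the SMD (solvation model based on density) continuum model of toluene at B3LYP-D3(BJ)/def2-SVP, in electronic energy, moves the barrier, counted from the reactant at its lowest located minimum, by 0.1 kcal/mol, which counts as about the same.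

Where does the step lead?

The step shows a reaction energy in electronic energy between the minima at the two ends of the path at B3LYP-D3(BJ)/def2-SVP in the gas phase that comes to -6.9 kcal/mol.

It shows a reaction energy in electronic energy between the minima at the two ends of the path at ωB97M-V/def2-TZVP//B3LYP-D3(BJ)/def2-SVP in the gas phase that comes to -1.6 kcal/mol.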